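Start with what surrounds the reacting atoms. In `C[C:8]#[N:1]` the nitrile carbon C8 carries a methyl group and is triply bonded to N1. In `C[C:2](=[C:5]=N)[CH3:3]` the central carbon C5 is doubly bonded on one side to a nitrogen that bears a hydrogen and on the other side to C2. C2 in turn carries two methyl groups; one of them is C3, and H3 is one of its hydrogens. The product is `[H]/N=[C:5](\[C:8](C)=[N:1]/[H])[C:2](C)=[CH2:3]`.

Reading one drawing against the other gives the bond changes. C5-C8 forms and joins the two molecules. H3-N1 forms, and C3-H3 breaks, so the hydrogen passes from the methyl carbon to the nitrile nitrogen. C2-C5 drops to a single bond, and C3-C2 rises to a double bond, which leaves a methylene end at C3. C8-N1 goes from the triple bond of the nitrile to the double bond of an imine. At the saddle point the reacting atoms form a ring of six atoms: N1, C8, C5, C2, C3 and H3.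

The saddle point and the minima on both sides of it were optimised at B3LYP-D3(BJ)/def2-SVP in the gas phase; the other levels are single points on those geometries. How high is the barrier to this hydrogen transfer with carbon-carbon coupling, and by how much does the number differ from one level to another?

A word on conventions: what follows is electronic energy at B3LYP-D3(BJ)/def2-SVP in the gas phase wherever nothing else is named, with each barrier counted from the separated molecules.

The shifts come before the barriers. With the same basis set, in electronic energy in the gas phase, the change from B3LYP-D3(BJ)/def2-SVP to B3LYP/def2-SVP//B3LYP-D3(BJ)/def2-SVP raises the barrier, counted from the separated molecules, by 6.3 kcal/mol. For the next level, in electronic energy in the gas phase, the change from B3LYP-D3(BJ)/def2-SVP to M06-2X/def2-TZVP//B3LYP-D3(BJ)/def2-SVP raises the barrier, counted from the separated molecules, by 9.9 kcal/mol. For the remaining one, in electronic energy in the gas phase, the change from B3LYP-D3(BJ)/def2-SVP to ωB97M-V/def2-TZVP//B3LYP-D3(BJ)/def2-SVP raises the barrier, counted from the separated molecules, by 9.4 kcal/mol.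

Now the barriers themselves, in that order. The geometry's own level yields a 31.6 kcal/mol barrier in electronic energy above the separated molecules at B3LYP-D3(BJ)/def2-SVP in the gas phase. Next comes a 37.9 kcal/mol barrier in electronic energy above the separated molecules at B3LYP/def2-SVP//B3LYP-D3(BJ)/def2-SVP in the gas phase. The third entry is a 41.5 kcal/mol barrier in electronic energy above the separated molecules at M06-2X/def2-TZVP//B3LYP-D3(BJ)/def2-SVP in the gas phase. The series closes with a 41.0 kcal/mol barrier in electronic energy above the separated molecules at ωB97M-V/def2-TZVP//B3LYP-D3(BJ)/def2-SVP in the gas phase.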